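In `COC/[CH:8]=[CH:5]/[CH:1]=[CH2:7].CC(=O)OC[CH:2]=[O:9]>>COC[C@@H:8]1[CH:5]=[CH:1][CH2:7][C@@H:2](COC(C)=O)[O:9]1`, a methoxymethyl group sits on C8, one end of the diene `[CH2:7]=[CH:1]/[CH:5]=[CH:8]/COC`, while the other end, C7, is a methylene end. C5 and C1 stand between them and carry only hydrogen. The aldehyde `CC(=O)OC[CH:2]=[O:9]` bears an acetoxymethyl group on its carbonyl carbon C2, and its oxygen O9 is bonded to C2 alone. C7-C2 forms and C8-O9 forms in the same step, so a six-membered ring closes in `COC[C@@H:8]1[CH:5]=[CH:1][CH2:7][C@@H:2](COC(C)=O)[O:9]1`. C2-O9 drops to a single bond, C7-C1 and C5-C8 drop to single bonds, and C1-C5 rises to a double bond. As drawn, from left to right, this step is a hetero-Diels-Alder reaction of a diene with a heterodienophile.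

The forecaster reasoned that the acetoxymethyl group should pull electron density from the carbonyl and help the diene donate into it. The methoxymethyl group was thought to give little push from the diene side. The forecaster argued that a weakly activated aldehyde would be sluggish because its carbon-oxygen double bond would be strong and its new carbon-oxygen single bond modest. It concluded that the barrier would stand above that of an all-carbon cycloaddition of an activated alkene. The forecaster reasoned that the step would trade three pi bonds for two sigma bonds and a new carbon-carbon pi bond. It expected a clearly exothermic step. It reasoned that the strong carbon-oxygen pi bond would make the step less exothermic than an all-carbon cycloaddition.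

The level is ωB97M-V/def2-TZVP//B3LYP-D3(BJ)/def2-SVP in the gas phase, the energies are given in electronic energy and a barrier is counted from the separated molecules, unless something else is named. The path computed for this step runs through the exo saddle point, though the endo one is lower in energy. The calculation gives a barrier of 21.6 kcal/mol above the separated molecules, in electronic energy at ωB97M-V/def2-TZVP//B3LYP-D3(BJ)/def2-SVP in the gas phase. The blind forecast of 27.0 kcal/mol for the barrier in electronic energy above the separated molecules at ωB97M-V/def2-TZVP//B3LYP-D3(BJ)/def2-SVP in the gas phase proved 5.4 kcal/mol too high.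

The first correction to the bare energy yields a barrier of 24.6 kcal/mol above the separated molecules, in electronic energy with zero-point energy at ωB97M-V/def2-TZVP//B3LYP-D3(BJ)/def2-SVP in the gas phase. Thermal terms then yield a barrier of 23.2 kcal/mol above the separated molecules, in enthalpy at ωB97M-V/def2-TZVP//B3LYP-D3(BJ)/def2-SVP in the gas phase. The saddle point next stands at a barrier of 39.8 kcal/mol above the separated molecules, in free energy (harmonic, 1 atm) at ωB97M-V/def2-TZVP//B3LYP-D3(BJ)/def2-SVP in the gas phase. The treatment of the low modes comes after that, with a barrier of 40.0 kcal/mol above the separated molecules, in free energy (low modes after Grimme, 1 atm) at ωB97M-V/def2-TZVP//B3LYP-D3(BJ)/def2-SVP in the gas phase. The standard state of a free energy for dissolved species is the fixed reference concentration to which each species is referred. With that reference changed, the step shows a barrier of 37.9 kcal/mol above the separated molecules, in free energy (harmonic, 1 M) at ωB97M-V/def2-TZVP//B3LYP-D3(BJ)/def2-SVP in the gas phase. Beside it stands a barrier of 38.1 kcal/mol above the separated molecules, in free energy (low modes after Grimme, 1 M) at ωB97M-V/def2-TZVP//B3LYP-D3(BJ)/def2-SVP in the gas phase.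

The structures now stay fixed while the method varies. Level after level on the same structures (the saddle point and the minima on both sides, from B3LYP-D3(BJ)/def2-SVP), the barrier in electronic energy above the separated molecules in the gas phase reads 13.7 kcal/mol at B3LYP-D3(BJ)/def2-SVP, 20.2 kcal/mol at M06-2X/6-311+G(d,p), 12.5 kcal/mol at PBE0-D3(BJ)/def2-SVP and 21.6 kcal/mol at ωB97M-V/def2-TZVP. Taken one at a time, with B3LYP-D3(BJ)/def2-SVP as the reference, M06-2X/6-311+G(d,p)//B3LYP-D3(BJ)/def2-SVP gives a barrier, counted from the separated molecules, that is 6.5 kcal/mol higher, in electronic energy in the gas phase. In the same way, with B3LYP-D3(BJ)/def2-SVP as the reference, PBE0-D3(BJ)/def2-SVP//B3LYP-D3(BJ)/def2-SVP gives a barrier, counted from the separated molecules, that is 1.2 kcal/mol lower, in electronic energy in the gas phase.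

Solvent comes last. Going from the gas phase to a conductor-like polarizable continuum model of toluene at B3LYP-D3(BJ)/def2-SVP, in electronic energy, raises the barrier, counted from the separated molecules, by 2.1 kcal/mol, and going from the gas phase to the SMD (solvation model based on density) continuum model of toluene at B3LYP-D3(BJ)/def2-SVP, in electronic energy, raises the barrier, counted from the separated molecules, by 2.6 kcal/mol. Going from the gas phase to a conductor-like polarizable continuum model of acetonitrile at B3LYP-D3(BJ)/def2-SVP, in electronic energy, raises the barrier, counted from the separated molecules, by 3.9 kcal/mol, and going from the gas phase to the SMD (solvation model based on density) continuum model of acetonitrile at B3LYP-D3(BJ)/def2-SVP, in electronic energy, raises the barrier, counted from the separated molecules, by 4.1 kcal/mol.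

The path ends at a -25.8 kcal/mol reaction energy between the minima at the two ends of the path, in electronic energy at ωB97M-V/def2-TZVP//B3LYP-D3(BJ)/def2-SVP in the gas phase. The geometry's own level gives a -22.7 kcal/mol reaction energy between the minima at the two ends of the path, in electronic energy at B3LYP-D3(BJ)/def2-SVP in the gas phase. The free molecules show a -29.0 kcal/mol reaction energy between the separate, relaxed molecules of the two sides, in electronic energy at ωB97M-V/def2-TZVP//B3LYP-D3(BJ)/def2-SVP in the gas phase. The blind forecast of -15.0 kcal/mol for the reaction energy in electronic energy between the separate, relaxed molecules of the two sides at ωB97M-V/def2-TZVP//B3LYP-D3(BJ)/def2-SVP in the gas phase proved 14.0 kcal/mol too high.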